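On the left of `COC(=O)[C@@]1(Cl)C[C@@H:2]2[CH:9]=[CH:8][C@H:4]1[C:1](=O)[O:7]2>>O=[C:1]=[O:7].COC(=O)[C@@]1(Cl)C[CH:2]=[CH:9][CH:8]=[CH:4]1` we read a bridged bicycle. C2 carries the ring oxygen O7 and sits next to the alkene carbon C9. C4 carries the carbonyl carbon C1 and sits next to the alkene carbon C8. On its other side C4 touches a ring carbon bearing chlorine and the methyl ester group, and a methylene links that carbon to C2. O7 and C1 are joined, so this bridge spans C2 and C4.

The step drawn here, read from left to right, is a retro-Diels-Alder loss of carbon dioxide from the bicyclic adduct of a 2-pyrone and an alkene.

Two bonds break, C4-C1 and C2-O7, and C1 leaves with O7 and its carbonyl oxygen. C8-C9 drops to a single bond, and C4-C8, C9-C2 and C1-O7 each rise to a double bond.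

Working from the structures alone, the forecaster reasoned that both bonds would go in a single event with no intermediate. The forecaster judged C2-O7 the weaker and more polar of the two and expected it to lead, with C4-C1 following within the same transition state. The forecaster argued that stretching C2-O7 would put partial negative charge on O7. C2 should then become an allylic-type carbon stabilised by the adjacent double bond. Cleaving C4-C1 first would put developing charge on C4, and that charge should gain little from the quaternary carbon beside it. The forecaster thought that this polar character and the emerging conjugation would hold the barrier down. The transition state should lie roughly midway along the path.

Now we walk the path, and we begin by fixing our terms. Unless something else is named, an energy here is an electronic energy at B3LYP-D3(BJ)/def2-SVP in the gas phase and a barrier is counted from the minimum at the reactant end of the path. Charges are IAO charges and bond orders are Wiberg bond orders in the IAO basis.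

We watch C4-C1 and C2-O7 from the reactant end. 3% of the way along the stretch of the path in which the bonds change, the electronic energy at B3LYP-D3(BJ)/def2-SVP in the gas phase lies 7.0 kcal/mol above the minimum at the reactant end of the path; C4-C1 measures 1.55 Å (bond order 0.90), C2-O7 measures 1.63 Å (0.81).

Where does the transition state lie? The transition state is reached at 51% of the stretch of the path in which the bonds change.

How high is the climb? The computed climb comes out as a barrier of 37.4 kcal/mol above the minimum at the reactant end of the path, in electronic energy at ωB97M-V/def2-TZVP//B3LYP-D3(BJ)/def2-SVP in the gas phase. Beside it stands a barrier of 30.3 kcal/mol above the minimum at the reactant end of the path, in electronic energy at B3LYP-D3(BJ)/def2-SVP in the gas phase. The blind forecast of 32.0 kcal/mol for the barrier in electronic energy above the minimum at the reactant end of the path at B3LYP-D3(BJ)/def2-SVP in the gas phase turned out 1.7 kcal/mol too high, which counts as a hit.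

On where that saddle point stands, the blind forecast that the transition state would be central holds: early or late is judged here by the bond orders: on average the two breaking bonds have come 53% of their way at the transition state (early under 40%, late over 60%), which makes it central; the place on the way, in per cent of the stretch, is a second measure.

Do C2-O7 and C4-C1 change together or one after the other? The blind forecast that C2-O7 would change before C4-C1 along the path holds: along the path C2-O7 changes before C4-C1.

The forecast that the path would run in one stage holds: the path runs in one stage.

We now look once more at C4-C1 and C2-O7, toward the close of the stretch. 99% of the way along the stretch of the path in which the bonds change, the electronic energy at B3LYP-D3(BJ)/def2-SVP in the gas phase lies 8.3 kcal/mol above the minimum at the reactant end of the path; C4-C1 measures 2.38 Å (bond order 0.08), C2-O7 measures 2.53 Å (0.02).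

The point at 99% of that stretch is not the path's end: its energy stands 20.4 kcal/mol above the minimum at the product end of the path. For the whole step the calculation gives a -12.1 kcal/mol reaction energy between the minima at the two ends of the path, in electronic energy at B3LYP-D3(BJ)/def2-SVP in the gas phase.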